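What sits on the reacting atoms? The step as drawn is `C(Oc1ccccc1[C:3](n1ncnc1)=[CH2:5])[C@H](O)CNC(C)C.C[CH:1]C>>O(c1ccccc1[C:3](n1cncn1)[CH2:5][CH:1](C)C)C[C@H](O)CNC(C)C`. C3 carries an aryl ring and a triazole ring, the latter bound through one of its nitrogens. The neighbouring ring carbon of the aryl group bears an ether oxygen with an amino alcohol chain. C5 is a bare methylene end, joined to C3 by a double bond. C1 is the radical carbon of the isopropyl radical and bears two methyl groups. Between the two sides C1-C5 forms and C5-C3 falls to a single bond, and in the product the unpaired electron stands on C3. The step is an attack of a carbon radical at the methylene carbon of a vinyl arene.

What would one expect from these structures alone? The forecaster reasoned that the triazole ring should make the alkene a somewhat better partner for the secondary radical. It thought that the aryl ring should help the barrier through delocalisation in the forming radical. It reasoned that twisting of the two rings out of full conjugation would limit this help. It judged that the stabilised radical would work against the activated alkene only in part. For the energy of the whole step, the forecaster argued that trading a pi bond for a stronger sigma bond should release energy. It expected delocalisation at C3 to add driving force, while the loss of the stabilised radical and of the alkene conjugation should take some back.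

Before any barrier means anything, the reader has to know what is being counted. Numbers mean gas-phase electronic energy, counted from the separated molecules, except where stated. The origin of the geometries and energies is a neural network potential, OrbMol v2. The saddle point then stands at a 3.4 kcal/mol barrier, in electronic energy, above the isolated molecules. The blind forecast of 4.0 kcal/mol for the barrier in electronic energy above the isolated molecules proved 0.6 kcal/mol too high. The path started from one starting conformer.

Is electronic energy the right kind to quote, though? Free energy asks for a treatment of the soft vibrations. The treatment of low modes after Grimme gives each vibration an entropy between that of a harmonic oscillator and that of a free rotor, closer to the rotor the softer the vibration, while zero-point energy and enthalpy stay harmonic. The same saddle point now carries a 16.7 kcal/mol barrier, in free energy (low modes after Grimme, 298 K, 1 atm), above the separate molecules. In free energy, the barrier counted from the separated molecules is 13.3 kcal/mol above its value in electronic energy.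

A sceptic has one more question about the barrier: which zero does the count stand on? The electronic barrier is 4.5 kcal/mol higher from the complex of the two partners than from the isolated molecules. The calculation places there a 7.9 kcal/mol barrier, in electronic energy, above the complex of the two partners. Its free-energy counterpart is a 9.1 kcal/mol barrier, in free energy, above the complex of the two partners.

What remains to be known is the energy of the product side against the reactants. This step has a -28.0 kcal/mol reaction energy, in electronic energy, from start to end of the path (the zero here is the complex, not the isolated molecules). The calculation also gives a -32.6 kcal/mol reaction energy, in electronic energy, between the isolated, relaxed molecules of both sides. The blind guess of -26.0 kcal/mol for the reaction energy in electronic energy between the separate, relaxed molecules of both sides ended up 6.6 kcal/mol too high. The potential approximates ωB97M-V/def2-TZVPD. To match DFT on steps of this kind, the energy of the separated reactants was raised by four tenths of a kcal/mol.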